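A: Reading `CC(=O)[CH2:8][N+:3]#[C-:9]>>CC(=O)[CH:8]1[CH:9]=[N:3]1`, two bonds form, C9-H8 and C8-C9, and one bond breaks, C8-H8. H8 moves from C8 to the terminal isocyanide carbon C9, and C8, C9 and N3 end up as a small ring in `CC(=O)[CH:8]1[CH:9]=[N:3]1`.
B: What sits next to the reacting atoms?
A: C8 carries the acetyl group and is bonded to N3, which bears the formal positive charge. C9 bears the formal negative charge.
B: So the reacting atoms C8, H8 and C9 close a ring of three at the saddle point. How do the distances look there?
A: The optimised structure has lengths of 1.17 Å for C9-H8 and 1.74 Å for C8-C9 and 1.62 Å for C8-H8 at the transition state.
B: And the end points of those bonds?
A: For reference, the path starts with a C8-H8 distance of 1.10 Å at the reactant end of the path. It finishes with a C9-H8 distance of 1.09 Å at the product end of the path and a C8-C9 distance of 1.46 Å.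
B: Lengths of different bond types are awkward to set side by side. How far has each bond come in bond order?
A: A definition is needed here: by bond order is meant the Wiberg bond order in the IAO basis, by charge the IAO charge. In the calculation, C8-H8 has covered 83% of the way to its product bond order at the transition state. For the hydrogen's new partner, C9-H8 has covered 75% of the way to its product bond order, and for the ring closure, C8-C9 has covered 70% of the way to its product bond order.
B: Where between reactant and product does that place the structure?
A: Computed over the set, the three forming and breaking bonds have made 76% of their change in bond order on average, and the saddle point is late.
B: Which motion carries the molecule over the top?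
A: The saddle point has a single imaginary frequency of 722i cm-1, and of the stretching of the three forming and breaking bonds in the imaginary mode, C8-H8 makes up 90%.
B: Does C8 change its charge as H8 leaves?
A: The analysis puts -0.20 e on C8 at the reactant end of the path and -0.03 e on C8 at the transition state.
B: Then the energies. What is the convention?
A: Throughout, the level is B3LYP-D3(BJ)/def2-SVP in the gas phase and the energies are given in electronic energy, unless something else is named; a barrier is counted from the minimum at the reactant end of the path.
B: How high is the climb?
A: The calculation finds a 60.8 kcal/mol barrier in electronic energy above the minimum at the reactant end of the path at B3LYP-D3(BJ)/def2-SVP in the gas phase.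
B: And where does the step end?
A: The ring product comes with a reaction energy of 18.1 kcal/mol in electronic energy between the minima at the two ends of the path at B3LYP-D3(BJ)/def2-SVP in the gas phase.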